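`C=C(C)[C:4](=O)[CH2:6][CH2:9]O`

Study notes, one step, worked up from the drawing.

C4 is the carbonyl carbon. Besides its oxygen it carries an alkenyl carbon, which bears a methyl group and a terminal double bond, and on its other side it carries C6, a plain methylene. C6 is joined to C9, and C9 bears the hydroxyl group and the hydrogen H9. The carbonyl carbon and the carbinol carbon thus sit on either side of one methylene, and H9 stands on a carbon two bonds away from C4.

The reaction as drawn: `C=C(C)[C:4](=O)[CH2:6][CH2:9]O>>O[CH:9]=[CH2:6].C=C(C)[CH:4]=O`. Read from left to right, the C6 and C9 end leaves as `[CH2:6]=[CH:9]O` and the C4 end leaves as `C=C(C)[CH:4]=O`, with the former H9 now on C4.

What must change: C4-H9 forms, C9-H9 breaks, C6-C4 breaks, and C9-C6 rises to a double bond. Counting hydrogens on the drawn atoms helps: C9 starts with two and ends with one, C6 has two on both sides, C4 starts with none and ends with one. The carbonyl group stays a carbonyl group, but with H9 on it the ketone carbon becomes an aldehyde carbon. The hydroxyl hydrogen stays on its oxygen, and the alkenyl carbon with its methyl group and terminal double bond comes through untouched. The reacting atoms C4, C6, C9 and H9 make up a ring of four atoms at the transition state.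

Now the reasoning one could do blind. The forecaster judged a four-centred shift of a carbon-bound hydrogen to be orbitally unfavourable, with nothing to lower its cost. The forecaster reasoned that the step would be uphill on bond strengths, and it concluded that the transition state would be late. It reasoned that C9-H9 and C4-H9 would change together, since a hydrogen would have no other economical way to cross. The forecaster expected C6-C4 to lag, and it pictured that bond breaking on the product side of the saddle once H9 had reached C4. That would give a single saddle on a path with two stages, hydrogen transfer and then carbon-carbon rupture. The forecaster guessed a value for the barrier from these same features.

On to the path. What follows is electronic energy at B3LYP-D3(BJ)/def2-SVP in the gas phase wherever nothing else is named, with each barrier counted from the minimum at the reactant end of the path. Also, by bond order is meant the Wiberg bond order in the IAO basis. Three bonds are worth watching at each stop: C4-H9, C9-H9 and C6-C4.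

4% into the stretch of the path in which the bonds change, the electronic energy at B3LYP-D3(BJ)/def2-SVP in the gas phase stands at 32.8 kcal/mol above the minimum at the reactant end of the path; C4-H9 is 1.80 Å long (bond order 0.06), C9-H9 is 1.13 Å long (0.87), C6-C4 is 1.58 Å long (0.91).

Next to locate is the saddle. Where on the stretch does it sit? The transition state lies at 38% of the stretch of the path in which the bonds change. The blind forecast that the transition state would be late does not hold: judged by how far the bond changes have come, the transition state is central.

How high is it? The calculation finds a barrier in electronic energy above the minimum at the reactant end of the path at B3LYP-D3(BJ)/def2-SVP in the gas phase that comes to 71.7 kcal/mol. Right beside it stands a barrier in electronic energy above the minimum at the reactant end of the path at ωB97M-V/def2-TZVP//B3LYP-D3(BJ)/def2-SVP in the gas phase that comes to 73.4 kcal/mol. The blind forecast of 66.0 kcal/mol for the barrier in electronic energy above the minimum at the reactant end of the path at B3LYP-D3(BJ)/def2-SVP in the gas phase came out 5.7 kcal/mol too low.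

Then the sequence. Do the two bonds at H9 and the carbon-carbon bond move as one, or one after the other? Along the path C9-H9 changes before C6-C4, and along the path C4-H9 changes before C6-C4. And at the saddle? At the transition state, C9-H9 is further along than C6-C4, and at the transition state, C6-C4 is less advanced than C4-H9. The blind forecast that the path would run in two stages does not hold: along the path the bonds change in one stage. On the timing at H9, the forecast that the two bonds would change together along the path is left without a verdict here.

Then one more stop with the same three bonds, on the product side of the saddle.

97% into the stretch of the path in which the bonds change, the electronic energy at B3LYP-D3(BJ)/def2-SVP in the gas phase stands at 37.4 kcal/mol above the minimum at the reactant end of the path; C4-H9 is 1.12 Å long (bond order 0.88), C9-H9 is 2.22 Å long (0.00), C6-C4 is 2.25 Å long (0.14). At 97% of that stretch the path is not yet at its end: the energy there lies 20.4 kcal/mol above the minimum at the product end of the path. The step carries a 17.0 kcal/mol reaction energy in electronic energy between the minima at the two ends of the path at B3LYP-D3(BJ)/def2-SVP in the gas phase.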